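How far does the barrier of this step differ from one level of theory to another?

Two bonds have to be made in `C[CH:1]=[N+:7]=[N-:5].CC(C)[C:9]1=[CH:8]CCC1>>CC(C)[C@@:9]12CCC[C@@H:8]1[N:5]=[N:7][C@H:1]2C`, namely C1-C9 and N5-C8. On the way, C1-N7 drops to a single bond, and C9-C8 drops to a single bond as well. Reading the labels off the drawing, C1 is the carbon that carries the methyl group, C9 is the ring carbon that carries the isopropyl group, and C8 is its neighbour in the ring, bearing a hydrogen. As drawn, from left to right, this step is a 1,3-dipolar cycloaddition of a diazo compound to an alkene. At the saddle point, the reacting atoms C1, N7, N5, C8 and C9 form a ring of five atoms.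

The saddle point and the minima on both sides were optimised at B3LYP-D3(BJ)/def2-SVP, and every other level we meet here is a single point on those geometries. So there are three questions to ask. How high is the barrier at the level that produced the structures? What does the reaction energy come to there? And what do other levels give for the very same structures?

Energies are given in electronic energy at B3LYP-D3(BJ)/def2-SVP in the gas phase and a barrier is counted from the separated molecules, unless something else is named. For the first question, the calculation gives a barrier of 13.7 kcal/mol at B3LYP-D3(BJ)/def2-SVP in the gas phase, in electronic energy, above the separated molecules. The second is answered by a reaction energy of -32.5 kcal/mol at B3LYP-D3(BJ)/def2-SVP in the gas phase, in electronic energy, between the separate, relaxed molecules of the two sides.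

Now for the third question, one level at a time. The nearest relative of the geometry's level leaves the dispersion term out. Its barrier is a barrier of 24.6 kcal/mol at B3LYP/def2-SVP//B3LYP-D3(BJ)/def2-SVP in the gas phase, in electronic energy, above the separated molecules. For the whole step, this single point yields a reaction energy of -21.5 kcal/mol at B3LYP/def2-SVP//B3LYP-D3(BJ)/def2-SVP in the gas phase, in electronic energy, between the separate, relaxed molecules of the two sides. As for the dispersion term itself, at B3LYP-D3(BJ)/def2-SVP, in electronic energy, the D3(BJ) dispersion term lowers the barrier, counted from the separated molecules, by 10.9 kcal/mol.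

What happens when the basis set stays and another functional takes over? The answer for the barrier is a barrier of 13.5 kcal/mol at PBE0-D3(BJ)/def2-SVP//B3LYP-D3(BJ)/def2-SVP in the gas phase, in electronic energy, above the separated molecules. The step as a whole comes to a reaction energy of -40.2 kcal/mol at PBE0-D3(BJ)/def2-SVP//B3LYP-D3(BJ)/def2-SVP in the gas phase, in electronic energy, between the separate, relaxed molecules of the two sides. Set against B3LYP-D3(BJ)/def2-SVP, PBE0-D3(BJ)/def2-SVP//B3LYP-D3(BJ)/def2-SVP moves the barrier, counted from the separated molecules, by 0.2 kcal/mol: the two values count as about the same; both barriers are in electronic energy in the gas phase.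

And when that functional stays and the basis set is exchanged? Then the calculation arrives at a barrier of 15.9 kcal/mol at PBE0-D3(BJ)/def2-TZVP//B3LYP-D3(BJ)/def2-SVP in the gas phase, in electronic energy, above the separated molecules. Beside it stands a reaction energy of -37.3 kcal/mol at PBE0-D3(BJ)/def2-TZVP//B3LYP-D3(BJ)/def2-SVP in the gas phase, in electronic energy, between the separate, relaxed molecules of the two sides. Set against B3LYP-D3(BJ)/def2-SVP, PBE0-D3(BJ)/def2-TZVP//B3LYP-D3(BJ)/def2-SVP raises the barrier, counted from the separated molecules, by 2.2 kcal/mol; both barriers are in electronic energy in the gas phase.

Two further functionals remain, each with that same new basis set, so let us take them one after the other. The next single point comes out with a barrier of 19.4 kcal/mol at M06-2X/def2-TZVP//B3LYP-D3(BJ)/def2-SVP in the gas phase, in electronic energy, above the separated molecules. Its figure for the whole step is a reaction energy of -35.1 kcal/mol at M06-2X/def2-TZVP//B3LYP-D3(BJ)/def2-SVP in the gas phase, in electronic energy, between the separate, relaxed molecules of the two sides. Set against B3LYP-D3(BJ)/def2-SVP, M06-2X/def2-TZVP//B3LYP-D3(BJ)/def2-SVP raises the barrier, counted from the separated molecules, by 5.7 kcal/mol; both barriers are in electronic energy in the gas phase.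

The remaining level gives a barrier of 17.5 kcal/mol at ωB97M-V/def2-TZVP//B3LYP-D3(BJ)/def2-SVP in the gas phase, in electronic energy, above the separated molecules. With it goes a reaction energy of -39.3 kcal/mol at ωB97M-V/def2-TZVP//B3LYP-D3(BJ)/def2-SVP in the gas phase, in electronic energy, between the separate, relaxed molecules of the two sides. Set against B3LYP-D3(BJ)/def2-SVP, ωB97M-V/def2-TZVP//B3LYP-D3(BJ)/def2-SVP raises the barrier, counted from the separated molecules, by 3.8 kcal/mol; both barriers are in electronic energy in the gas phase.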